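Two bonds have to break in `O=[C:7]1[CH2:5][C@@:9](C2CCCC2)(C(F)(F)F)[O:6]1>>O=[C:7]=[CH2:5].FC(F)(F)[C:9](C1CCCC1)=[O:6]`: C5-C9 and O6-C7. As drawn, from left to right, this step is a [2+2] cycloreversion of a beta-lactone to a ketene and a carbonyl compound. The reactant `O=[C:7]1[CH2:5][C@@:9](C2CCCC2)(C(F)(F)F)[O:6]1` contains a four-membered ring, whose atoms run in the sequence C7, C5, C9, O6, with O6 closing the ring onto C7. C7 is the carbonyl carbon of the lactone: it bears an exocyclic oxygen through a double bond, and its two ring bonds go to C5 and to the ring oxygen O6. C5 is a methylene carbon that links C7 to C9. C9 carries no hydrogen: its four bonds go to C5, to O6, to the trifluoromethyl group and to a cyclopentyl ring attached through one of its carbons. These four different substituents make C9 a stereocentre, and the drawn structure specifies its configuration. The two bonds that break share no ring atom, and they leave two bonded pairs of ring atoms: C5 with C7, and C9 with O6. No bond forms between atoms that are unbonded in the reactant. The two remaining ring bonds change instead: C5-C7 rises to a double bond, and C9-O6 rises to a double bond. One product is ketene, `[CH2:5]=[C:7]=O`, in which C7 bears two double bonds, one to C5 and one to its carbonyl oxygen, and C5 is a methylene end. The other is the ketone `[O:6]=[C:9](C1CCCC1)C(F)(F)F`, in which C9 is the carbonyl carbon, bearing the trifluoromethyl and cyclopentyl groups. On geometries from B3LYP-D3(BJ)/def2-SVP throughout: electronic energies in the gas phase, with barriers from the reactant at its lowest located minimum. This step's barrier is 57.7 kcal/mol at M06-2X/def2-TZVP and 57.8 kcal/mol at ωB97M-V/def2-TZVP: it moves by +0.1 kcal/mol. The 161 steps of its class computed alike show +0.7 kcal/mol in the median for that change, eight of ten between +0.1 kcal/mol and +1.6 kcal/mol: this step lies at the lower edge of that span. For a next step of this class computed alike: add the class's median to the barrier at M06-2X/def2-TZVP and allow for 0.9 kcal/mol: so near the sum came to the barrier at ωB97M-V/def2-TZVP in eight of ten or more of these steps. This step's own sum, 58.4 kcal/mol, misses its barrier at ωB97M-V/def2-TZVP by 0.6 kcal/mol: within the allowance.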